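Which groups sit on or next to the reacting atoms in `O=[C:1]1[CH2:4][C@@:7](c2ccccc2)(c2ccc(Br)cc2)[O:6]1>>O=[C:1]=[O:6].Brc1ccc([C:7](c2ccccc2)=[CH2:4])cc1`? At C7 stand a phenyl ring and a para-bromophenyl ring, beside C4 and O6. At C4 stand two hydrogens, and at C1 stands the carbonyl oxygen.

The step drawn here, read from left to right, is a loss of carbon dioxide from a beta-lactone ([2+2] cycloreversion to an alkene).

What is the reactant? Its lactone ring has four members: C1, C4, C7 and O6. C1 is the carbonyl carbon, bonded to O6 and to C4, and its exocyclic oxygen is joined to it by a double bond. C4 is a methylene carbon between C1 and C7. C7 is a quaternary carbon: it is bonded to C4, to O6 and to the two aryl rings, and it carries no hydrogen. As drawn, C7 is a stereocentre, with the two different aryl rings among its four substituents. The bromine stands para to C7 on one aryl ring, and the other aryl ring carries no substituent.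

Which bonds change? Two bonds break, C4-C1 and C7-O6, and both lie in the lactone ring. They share no atom, so the ring comes apart into two fragments. C4-C7 rises to a double bond. O6-C1 rises to a double bond as well. Each of these two atom pairs is already bonded in the reactant.

What is new in the products? One fragment is `O=[C:1]=[O:6]`, in which C1 now bears two double bonds to oxygen and nothing else. The other is `[CH2:4]=[C:7](c1ccccc1)c1ccc(Br)cc1`, in which C4 is a terminal methylene end doubly bonded to C7. C7 now bears the two aryl rings and that double bond, and it is a stereocentre no longer.

Counted from the reactant at its lowest located minimum: electronic energies, gas phase, geometries from B3LYP-D3(BJ)/def2-SVP throughout. 27.2 kcal/mol at B3LYP-D3(BJ)/def2-SVP, 34.8 kcal/mol at ωB97M-V/def2-TZVP: this step's barrier moves by +7.6 kcal/mol between the two. Over 166 steps of the class, computed alike, that change has a median of +6.4 kcal/mol; its middle eight tenths run from +4.3 kcal/mol to +8.0 kcal/mol: this step lies inside that span. What to allow for on a next step of this class computed alike: 2.1 kcal/mol around the barrier at B3LYP-D3(BJ)/def2-SVP with the class's median added, as in eight of ten or more of these steps. Held against this step: the sum, 33.6 kcal/mol, lies 1.2 kcal/mol from the barrier at ωB97M-V/def2-TZVP, 34.8 kcal/mol: inside the allowance.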